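The bonds to be made and broken are read from the labelled reaction `CO[c:4]1[cH:8][cH:5]oc(=O)[cH:1]1.C[C:3]#[C:7]C(F)(F)F>>CO[C:4]1=[CH:8][C@H:5]2OC(=O)[C@@H:1]1[C:3](C)=[C:7]2C(F)(F)F`. The step drawn here, read from left to right, is a Diels-Alder reaction of a 2-pyrone with an alkyne. Two bonds are new on the product side, C1-C3 and C5-C7, each joining a carbon of one reactant to a carbon of the other. The drawing marks no bond as gone; the other differences between the two sides are differences of bond order.

On the left stands the pyrone `CO[c:4]1[cH:8][cH:5]oc(=O)[cH:1]1`, a six-membered ring of five carbons and one oxygen, with a carbonyl group beside that ring oxygen and a methoxy group on C4. C1 and C5 each carry one hydrogen. C1 is bonded to the carbonyl carbon and to C4, and C5 is bonded to the ring oxygen and to C8. Its partner is the alkyne `C[C:3]#[C:7]C(F)(F)F`, whose triple bond C3-C7 has a methyl group on C3 and a trifluoromethyl group on C7.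

On the right stands one molecule, the bicyclic lactone `CO[C:4]1=[CH:8][C@H:5]2OC(=O)[C@@H:1]1[C:3](C)=[C:7]2C(F)(F)F`. C1 and C5 are its bridgeheads, and both are drawn as stereocentres. Three two-atom bridges link them: C4 and C8, the carbonyl carbon and the ring oxygen, and C3 and C7. C3-C7 drops to a double bond. In a drawing of the pyrone with localised bonds, C1-C4 and C8-C5 are double. Each drops to a single bond, and C4-C8 rises to a double bond.

Reaction energies are differences between the separate, relaxed molecules of the two sides; all energies are electronic energies in the gas phase; the geometries come from B3LYP-D3(BJ)/def2-SVP and stay the same at both levels. This step's reaction energy reads -28.5 kcal/mol at B3LYP/def2-SVP and -38.0 kcal/mol at B3LYP-D3(BJ)/def2-SVP; the shift is -9.5 kcal/mol. For this class (389 counted steps), the same change of level shifts the reaction energy by -9.0 kcal/mol in the median, by -10.6 kcal/mol to -7.8 kcal/mol in eight of ten; among those counted, this step lies inside that span. As to a further step of the class, the class's rule gives that step's reaction energy at B3LYP-D3(BJ)/def2-SVP as the one at B3LYP/def2-SVP less 9.0 kcal/mol; 1.6 kcal/mol is the margin, that span's farthest reach from its median; that margin is on the change of level alone. On this step: -28.5 kcal/mol less 9.0 kcal/mol gives -37.5 kcal/mol; at B3LYP-D3(BJ)/def2-SVP the calculation gives -38.0 kcal/mol; the difference, 0.5 kcal/mol, is inside the margin.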